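The ring in which the bonds change holds six atoms at the saddle point, and the reaction as drawn labels them all except the hydrogen, which is named after its carbon: `C[C:7](=[O:6])[O:3][C@H:8](C#N)[CH3:9]>>C[C:7]([OH:6])=[O:3].N#C[CH:8]=[CH2:9]`. Going round, they are H9, O6, C7, O3, C8 and C9.

What is the starting molecule? The ester `C[C:7](=[O:6])[O:3][C@@H:8]([CH3:9])C#N` is an acetate of a secondary carbon. O3 links C8 to the acyl carbon C7, which also bears the carbonyl oxygen O6 and a methyl group. C8 bears the cyano group, one hydrogen and the methyl carbon C9.

Which hydrogen moves, and where does it go? H9 is one of the three hydrogens on C9. The chain from O6 through C7, O3 and C8 leads back to C9, so the carbonyl oxygen and H9 stand at the two ends of one chain. H9-O6 is the new bond, and H9-C9 breaks.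

What becomes of the ester linkage? C8-O3 breaks, and O3 stays on C7. O3-C7 rises to a double bond, and C7-O6 drops to a single bond. The two oxygens trade roles, and the acetic acid `C[C:7](=[O:3])[OH:6]` carries the former H9 on O6.

And the carbon skeleton? With H9 gone from C9 and O3 gone from C8, C9-C8 rises to a double bond. The second product `[CH2:9]=[CH:8]C#N` is acrylonitrile, with the cyano group on the alkene carbon C8. One molecule gives two, and every atom of the ester is found in them. Two bonds break, one forms, and three change their order in the same step.

No structure was relaxed in a solvent: each number there rests on single points at the gas-phase geometries and is set against the gas phase; energies are electronic, at B3LYP-D3(BJ)/def2-SVP, the barrier counted from the minimum at the reactant end of the path; 0.5 kcal/mol or less counts as about the same. For this elimination the calculation gives a barrier of 45.4 kcal/mol in the gas phase.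

With the conductor-like model, acetonitrile raises the barrier by 1.5 kcal/mol; toluene raises it by 0.8 kcal/mol. With SMD, acetonitrile raises the barrier by 1.7 kcal/mol; toluene raises it by 0.8 kcal/mol. For each solvent the two continuum models, the conductor-like one and SMD, give barriers within 0.5 kcal/mol of each other.

By charge is meant the IAO charge. The named atoms are, as drawn, the hydrogen H9 of the methyl group on C8, that group's carbon C9, the carbon C8 that bears the cyano group, the ester oxygen O3, the carbonyl carbon C7 and the carbonyl oxygen O6; at them H9-O6 forms, H9-C9 and C8-O3 break, C9-C8 and O3-C7 rise to double bonds, and C7-O6 drops to a single bond. At the transition state the named atoms bear 0.33 e more charge, signs aside, than at the reactant end of the path. Of every 100 steps computed alike whose named atoms bear over 0.10 e more charge, signs aside, at the transition state, acetonitrile in the conductor-like model lowers the barrier in 64, leaves it about the same in 20 and raises it in 16: this step is one of the 16 with the higher barrier; in SMD acetonitrile raises this step's barrier.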